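`N#CC[C:3](CC#N)=[C:7]=O.FC(F)(F)[C:6]#[CH:4]>>N#CC[C:3]1(CC#N)[C:7](=O)[C:6](C(F)(F)F)=[CH:4]1`

`N#CC[C:3](CC#N)=[C:7]=O.CO[C:6]#[CH:4]>>CO[C:6]1=[CH:4][C:3](CC#N)(CC#N)[C:7]1=O`

As drawn, from left to right, either reaction is a [2+2] cycloaddition of a ketene with an alkyne to a cyclobutenone.

One thing changes between the two structures: the group on C6, which is trifluoromethyl in the trifluoromethyl member and methoxy in the methoxy member. In the trifluoromethyl member this group is attached to C6 through its carbon, and in the methoxy member through its oxygen. The ketene is the same molecule in both reactions: C7 carries the oxygen and is double-bonded to C3, and C3 carries two cyanomethyl groups. The partner is a terminal alkyne in both: C6-C4 is the triple bond, C4 carries the hydrogen, and C6 carries the varied group.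

The bond changes are the same in both members. Two bonds form, C3-C4 and C7-C6. No bond breaks as drawn: C3-C7 drops to a single bond, and C6-C4, triple in the alkyne, is drawn double in the product. The varied group sits directly on C6, an atom that gains a bond. Nothing leaves, so each product holds every atom of its two partners.

Each product is a four-membered ring ketone with one ring double bond. Round the ring the atoms run C3, C7, C6, C4. C3 holds both cyanomethyl groups, C7 is the carbonyl carbon, C6 holds the varied group, and C4 holds its hydrogen. The cyano groups stand further off and are drawn unchanged.

The zero of both barriers is the separated molecules; the kind of energy and the medium stay the same throughout: electronic energy, in the gas phase; no lower barrier is named where the two lie within 1.0 kcal/mol; each structure is the one optimised at B3LYP-D3(BJ)/def2-SVP, whatever the level of its energy.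

The trifluoromethyl member's barrier stands at 21.4 kcal/mol and the methoxy member's at 15.1 kcal/mol at B3LYP-D3(BJ)/def2-SVP; the gap is 6.3 kcal/mol, and the lower barrier is the methoxy member's.

The trifluoromethyl member comes to a barrier of 25.6 kcal/mol at B3LYP-D3(BJ)/def2-TZVP, the methoxy member to one of 18.4 kcal/mol; the gap is 7.2 kcal/mol, and the lower barrier is the methoxy member's.

Going from B3LYP-D3(BJ)/def2-SVP to B3LYP-D3(BJ)/def2-TZVP, the barrier of the trifluoromethyl member moves by +4.2 kcal/mol, that of the methoxy member by +3.3 kcal/mol; the methoxy member's barrier less the trifluoromethyl member's makes a gap of -6.3 kcal/mol before the change and of -7.2 kcal/mol after, a move of 0.9 kcal/mol.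

With 66 pairs of 59 reactions of this class counted, the median size of a barrier's move is 2.9 kcal/mol, that of a gap's move 0.9 kcal/mol; 1.4 kcal/mol or less is the move of eight gaps in ten; the order that is called at B3LYP-D3(BJ)/def2-SVP, in 57 pairs, stands at B3LYP-D3(BJ)/def2-TZVP in 53, is turned round in none and is too close to call in 4; this pair is one of those counted.

With a further pair of the class in view, the gap at B3LYP-D3(BJ)/def2-TZVP is estimated as the gap at B3LYP-D3(BJ)/def2-SVP, plus or minus 1.4 kcal/mol in eight cases of ten; a barrier by itself moves by 2.9 kcal/mol in the median, at least twice as far as a gap (0.9 kcal/mol); none of these numbers says how accurate either level is.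

Here the gap moves by 0.9 kcal/mol, which is within the allowance of 1.4 kcal/mol; the methoxy member has the lower barrier at B3LYP-D3(BJ)/def2-SVP and at B3LYP-D3(BJ)/def2-TZVP alike: the order holds.

How often such an estimate holds was counted on some computed cases of the class; for further cases it may hold less often.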